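The azide `C=CC[N:8]=[N+:5]=[N-:6]` carries an allyl group on N8, while N6 at the other end of the three-nitrogen chain has no group on it. The alkene `C[C:3](CO)=[CH2:9]` has two groups on C3, a methyl and a hydroxymethyl, and C9 is a plain methylene end. The product as drawn is `C=CC[N:8]1[N:5]=[N:6][CH2:9][C@:3]1(C)CO`. The step drawn here, read from left to right, is a 1,3-dipolar cycloaddition of an azide to an alkene.

Two bonds form. N8-C3 joins the allyl-bearing nitrogen to the carbon with the two groups, and N6-C9 joins the open end of the azide to the methylene end. C3-C9 drops to a single bond, and N8-N5 drops to a single bond. In the product, N8, N5, N6, C9 and C3 make up a five-membered ring, with the allyl group still on N8 and the methyl and hydroxymethyl groups still on C3. The double bond of the allyl group and the hydroxyl group are drawn unchanged.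

A synthetic chemist wants a few plain things from a drawing like this. How high is the barrier? How much energy separates the two sides? And when someone quotes a computed barrier, how far does the figure differ from one level to the next?

The saddle point and the minima on both sides were optimised at B3LYP-D3(BJ)/def2-SVP, and at the saddle point the reacting atoms form a ring of five atoms. Here the level is B3LYP-D3(BJ)/def2-SVP in the gas phase, energies are told in electronic energy and a barrier is measured from the separated molecules, save where something else is named. On those structures the step carries a 12.5 kcal/mol barrier in electronic energy above the separated molecules at B3LYP-D3(BJ)/def2-SVP in the gas phase. Between its two sides the calculation places a reaction energy of -31.7 kcal/mol in electronic energy between the separate, relaxed molecules of the two sides at B3LYP-D3(BJ)/def2-SVP in the gas phase.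

Each level from here on is a single-point energy on those same structures, and nothing is reoptimised. The first one to read is B3LYP/6-31G(d). Here the step carries a 20.8 kcal/mol barrier in electronic energy above the separated molecules at B3LYP/6-31G(d)//B3LYP-D3(BJ)/def2-SVP in the gas phase. The two sides come out with a reaction energy of -23.6 kcal/mol in electronic energy between the separate, relaxed molecules of the two sides at B3LYP/6-31G(d)//B3LYP-D3(BJ)/def2-SVP in the gas phase. Set against B3LYP-D3(BJ)/def2-SVP, B3LYP/6-31G(d)//B3LYP-D3(BJ)/def2-SVP raises the barrier, counted from the separated molecules, by 8.3 kcal/mol; both barriers are in electronic energy in the gas phase.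

The two remaining levels, PBE0-D3(BJ)/def2-TZVP and M06-2X/def2-TZVP, share one basis set. Taking the first of this pair, the step has a 17.5 kcal/mol barrier in electronic energy above the separated molecules at PBE0-D3(BJ)/def2-TZVP//B3LYP-D3(BJ)/def2-SVP in the gas phase. For the two sides the calculation has a reaction energy of -32.7 kcal/mol in electronic energy between the separate, relaxed molecules of the two sides at PBE0-D3(BJ)/def2-TZVP//B3LYP-D3(BJ)/def2-SVP in the gas phase. Set against B3LYP-D3(BJ)/def2-SVP, PBE0-D3(BJ)/def2-TZVP//B3LYP-D3(BJ)/def2-SVP raises the barrier, counted from the separated molecules, by 5.0 kcal/mol; both barriers are in electronic energy in the gas phase.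

That leaves the last of the set. The same structures now carry a 22.5 kcal/mol barrier in electronic energy above the separated molecules at M06-2X/def2-TZVP//B3LYP-D3(BJ)/def2-SVP in the gas phase. The two sides stand at a reaction energy of -30.0 kcal/mol in electronic energy between the separate, relaxed molecules of the two sides at M06-2X/def2-TZVP//B3LYP-D3(BJ)/def2-SVP in the gas phase. Set against B3LYP-D3(BJ)/def2-SVP, M06-2X/def2-TZVP//B3LYP-D3(BJ)/def2-SVP raises the barrier, counted from the separated molecules, by 10.0 kcal/mol; both barriers are in electronic energy in the gas phase.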